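Start with what the drawing puts on the reacting atoms: `C[C@H](c1ccccc1Cl)[CH:5]=[O+:8][BH-:3](C)C>>C[C@H](c1ccccc1Cl)[CH2:5][O:8][B:3](C)C`. As drawn, from left to right, this step is a hydride shift from boron to carbon in the Lewis adduct of a borane and a carbonyl compound. What sits on boron? In the reactant, B3 carries two methyl groups, H3 and O8, and it bears a formal negative charge. O8 bears a formal positive charge and is doubly bonded to C5. And what sits on C5? Besides O8, it carries one hydrogen and a neighbouring stereocentre, a carbon that holds a hydrogen, a methyl group and a phenyl ring with chlorine on the ring carbon next to the point of attachment. Which bonds change? H3 passes from B3 to C5: the H3-C5 bond forms, the B3-H3 bond breaks, and C5-O8 drops to a single bond. What do you have in the product? C5 is a methylene carbon joined to O8, and O8 is joined to B3, which holds two methyl groups and has three neighbours. Neither B3 nor O8 bears a formal charge. The zero of every barrier is the reactant at its lowest located minimum; no structure was relaxed in a solvent model: each such model acts on the gas-phase geometries as they are; every barrier here is an electronic energy at B3LYP-D3(BJ)/def2-SVP. For this step the calculation gives a barrier of 13.2 kcal/mol in the gas phase and of 14.7 kcal/mol in a conductor-like polarizable continuum model of toluene; that makes a shift of +1.5 kcal/mol. With 257 steps of this class counted, the same change of medium shifts the barrier by +1.5 kcal/mol in the median, and by +1.1 kcal/mol to +1.9 kcal/mol in eight of ten; this step, itself counted, lies within that span. Where a further step of this class comes in, to get the barrier in the conductor-like model of toluene, add 1.5 kcal/mol to the one in the gas phase, the margin being 0.4 kcal/mol, the farthest that the span runs from its median; the margin speaks of the shift alone and leaves open whether the continuum model is right. For the step at hand, 13.2 kcal/mol plus 1.5 kcal/mol gives 14.7 kcal/mol, the very value computed in the conductor-like model of toluene, to the tenth; with nothing added the gap would be 1.5 kcal/mol.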